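`Cl[C:13]1=[CH:9][CH:12]=[CH:5][CH2:7][CH2:1]1.N#C/[CH:6]=[CH:10]/C#N`

A chlorine stands on C13, and C13 is bonded to C1, one of the two ring carbons that carry the hydrogens to be moved. The other such carbon, C7, is bonded to C1 and to C5, and it bears two hydrogens and no other group. On the alkene, C6 and C10 each carry one cyano group, and these are the two carbons that take up a hydrogen. The reaction as drawn is `Cl[C:13]1=[CH:9][CH:12]=[CH:5][CH2:7][CH2:1]1.N#C/[CH:6]=[CH:10]/C#N>>Cl[c:13]1[cH:9][cH:12][cH:5][cH:7][cH:1]1.N#C[CH2:6][CH2:10]C#N`.

The step drawn here, read from left to right, is a transfer of two hydrogens from a dihydroarene to an alkene, drawn as one step.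

Reading the drawing atom by atom, H7 goes from C7 to C6 and H1 goes from C1 to C10. H7-C7 and C1-H1 break, while H7-C6 and H1-C10 form. C6-C10 drops to a single bond, and the six-membered ring of `ClC1=CC=CCC1` ends up as the ring of `Clc1ccccc1`.

The saddle point of this step and the minima on both sides were optimised at B3LYP-D3(BJ)/def2-SVP, and every other level used here is a single point on those geometries. As a chemist deciding how much weight a quoted barrier can carry, I have some plain questions. How far does the barrier of this one saddle point differ from level to level? Which way does each change of level shift it? What does the reaction energy do across the same levels? One convention comes ahead of the numbers: barriers are counted from the separated molecules; unless something else is named they are given in electronic energy, in the gas phase, at B3LYP-D3(BJ)/def2-SVP.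

Shifts come ahead of the barriers themselves. The first swap touches the basis set alone. In electronic energy in the gas phase, the change from B3LYP-D3(BJ)/def2-SVP to B3LYP-D3(BJ)/6-31G(d)//B3LYP-D3(BJ)/def2-SVP raises the barrier, counted from the separated molecules, by 2.8 kcal/mol. The second swap returns to the original basis set and brings in another functional. In electronic energy in the gas phase, the change from B3LYP-D3(BJ)/def2-SVP to PBE0-D3(BJ)/def2-SVP//B3LYP-D3(BJ)/def2-SVP lowers the barrier, counted from the separated molecules, by 3.3 kcal/mol. That same functional then takes a new basis set. In electronic energy in the gas phase, the change from B3LYP-D3(BJ)/def2-SVP to PBE0-D3(BJ)/def2-TZVP//B3LYP-D3(BJ)/def2-SVP moves the barrier, counted from the separated molecules, by 0.3 kcal/mol, which counts as about the same. The final swap replaces both the functional and the basis set. In electronic energy in the gas phase, the change from B3LYP-D3(BJ)/def2-SVP to ωB97X-D/6-311+G(d,p)//B3LYP-D3(BJ)/def2-SVP raises the barrier, counted from the separated molecules, by 7.1 kcal/mol.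

Now for the barriers, beginning where the geometry was found. The saddle point comes out with a 19.7 kcal/mol barrier in electronic energy above the separated molecules at B3LYP-D3(BJ)/def2-SVP in the gas phase. The first swap gives the step a 22.5 kcal/mol barrier in electronic energy above the separated molecules at B3LYP-D3(BJ)/6-31G(d)//B3LYP-D3(BJ)/def2-SVP in the gas phase. The second swap leaves it with a 16.4 kcal/mol barrier in electronic energy above the separated molecules at PBE0-D3(BJ)/def2-SVP//B3LYP-D3(BJ)/def2-SVP in the gas phase. The third brings a 19.4 kcal/mol barrier in electronic energy above the separated molecules at PBE0-D3(BJ)/def2-TZVP//B3LYP-D3(BJ)/def2-SVP in the gas phase. The final swap gives a 26.8 kcal/mol barrier in electronic energy above the separated molecules at ωB97X-D/6-311+G(d,p)//B3LYP-D3(BJ)/def2-SVP in the gas phase.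

That leaves the two ends of the step, the relaxed starting molecules and the relaxed products, taken through the levels in the same order. The calculation gives a -36.5 kcal/mol reaction energy in electronic energy between the separate, relaxed molecules of the two sides at B3LYP-D3(BJ)/def2-SVP in the gas phase. Next stands a -36.3 kcal/mol reaction energy in electronic energy between the separate, relaxed molecules of the two sides at B3LYP-D3(BJ)/6-31G(d)//B3LYP-D3(BJ)/def2-SVP in the gas phase. The third entry is a -37.7 kcal/mol reaction energy in electronic energy between the separate, relaxed molecules of the two sides at PBE0-D3(BJ)/def2-SVP//B3LYP-D3(BJ)/def2-SVP in the gas phase. The fourth is a -37.6 kcal/mol reaction energy in electronic energy between the separate, relaxed molecules of the two sides at PBE0-D3(BJ)/def2-TZVP//B3LYP-D3(BJ)/def2-SVP in the gas phase. The series closes with a -37.7 kcal/mol reaction energy in electronic energy between the separate, relaxed molecules of the two sides at ωB97X-D/6-311+G(d,p)//B3LYP-D3(BJ)/def2-SVP in the gas phase.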